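The bonds to be made and broken in this step are read from the labelled reaction `O=C[C@H]1[C@H](Cl)[C@@H:1]2[CH:9]=[CH:3][C@H:7]1[C:6](=O)[O:2]2>>O=[C:6]=[O:2].O=C[C@H]1[C@H](Cl)[CH:1]=[CH:9][CH:3]=[CH:7]1`. As drawn, from left to right, this step is a retro-Diels-Alder loss of carbon dioxide from the bicyclic adduct of a 2-pyrone and an alkene. The two bonds that break are C7-C6 and C1-O2. The reactant `O=C[C@H]1[C@H](Cl)[C@@H:1]2[CH:9]=[CH:3][C@H:7]1[C:6](=O)[O:2]2` is a bicyclic lactone whose bridgeheads are C1 and C7, each carrying one hydrogen. Three bridges of two atoms join them: the alkene carbons C9 and C3, the lactone unit O2 and C6, and a pair of saturated carbons. Of that pair, the carbon bonded to C1 bears a chlorine atom and the carbon bonded to C7 bears a formyl group. C6 carries a carbonyl oxygen in addition to O2 and C7. On the product side stand two separate molecules. One is carbon dioxide `O=[C:6]=[O:2]`, made up of C6, O2 and the carbonyl oxygen of C6. The other is the cyclohexadiene `O=C[C@@H]1[CH:7]=[CH:3][CH:9]=[CH:1][C@H]1Cl`, a carbocycle of six atoms with a chlorine atom and a formyl group on neighbouring saturated ring carbons. The product side holds no bond between atoms that were apart in the reactant. O2-C6 rises to a double bond. C7-C3 rises to a double bond, C9-C1 rises to a double bond, and C3-C9 drops to a single bond. The energies are electronic, in the gas phase; by reaction energy is meant the difference between the separate, relaxed molecules of the two sides; only the level of the energy changes: the geometries are those of B3LYP-D3(BJ)/def2-SVP. The reaction energy of this step is -11.8 kcal/mol at B3LYP/def2-SVP, -5.9 kcal/mol at B3LYP-D3(BJ)/def2-SVP: a shift of +5.9 kcal/mol. Among the 384 steps counted for this class, the same change of level shifts the reaction energy by +6.2 kcal/mol in the median, by +5.5 kcal/mol to +7.2 kcal/mol in eight of ten; this step is among those counted and lies inside that span. On a further step of the class, its reaction energy at B3LYP/def2-SVP plus 6.2 kcal/mol stands for the one at B3LYP-D3(BJ)/def2-SVP; the margin is 1.0 kcal/mol (how far the span above reaches from its median); that margin is on the change of level alone. Worked on this step, -11.8 kcal/mol plus 6.2 kcal/mol makes -5.6 kcal/mol, against -5.9 kcal/mol at B3LYP-D3(BJ)/def2-SVP, a gap of 0.3 kcal/mol, inside the margin.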